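The bonds to be made and broken carry their atom labels in the reaction as drawn: `CC(C)[CH2:1][S:6][S@:3](C)=[O:7]>>CC(C)[CH:1]=[S:6].C[S:3][OH:7]`. The step drawn here, read from left to right, is a syn elimination of a thiosulfinate over five centres, giving a thiocarbonyl compound and a sulfenic acid. H1-O7 forms, while H1-C1 and S6-S3 break. The reactant is a thiosulfinate in which C1, a methylene carbon bearing an isopropyl group, is bonded to S6, and S6 to S3. S3 carries a methyl group and O7 and is drawn with a defined configuration. H1 is one of the two hydrogens on C1, and it passes from C1 to O7. C1-S6 rises to a double bond, giving the thioaldehyde `CC(C)[CH:1]=[S:6]`, in which C1 keeps one hydrogen. S3-O7 drops to a single bond, giving the sulfenic acid `C[S:3][OH:7]`, with O7 now bearing the former H1. At the saddle point, C1, H1, O7, S3 and S6 form a ring of five atoms. Every structure stays as optimised in the gas phase; a solvent model changes the energy alone; the barriers told here are electronic energies, all at B3LYP-D3(BJ)/def2-SVP; barriers are heights above the reactant at its lowest located minimum. This step has a barrier of 18.1 kcal/mol in a conductor-like polarizable continuum model of acetonitrile and one of 17.5 kcal/mol in the SMD (solvation model based on density) continuum model of acetonitrile; the shift with the change of model is -0.6 kcal/mol. Among the steps counted for the class, 89 in all, eight of ten shifts lie from -0.7 kcal/mol to -0.3 kcal/mol, around a median of -0.5 kcal/mol; this step, itself counted, lies within that span. With a further step of the class in view, the estimate of the barrier in the SMD model of acetonitrile is the value in the conductor-like model of acetonitrile less 0.5 kcal/mol; the margin that goes with the estimate is 0.2 kcal/mol, the span's greatest distance from the median; that margin is on the change of model alone. With this step's own numbers the rule reads 18.1 kcal/mol less 0.5 kcal/mol, or 17.6 kcal/mol, while the SMD model of acetonitrile gives 17.5 kcal/mol, a distance of 0.1 kcal/mol, inside the margin; the barrier in the conductor-like model of acetonitrile, left as it is, lies 0.6 kcal/mol from the value computed in the SMD model of acetonitrile. Oxidised sulfur needs a larger basis than def2-SVP. On the same geometries the more reliable ωB97M-V/def2-TZVP puts this step's gas-phase barrier 10.2 kcal/mol higher than B3LYP-D3(BJ)/def2-SVP does.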